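`COC(=O)[N:6]=[N+:2]=[N-:9].COC(=O)C[C:5]#[C:7]C`

Two new bonds have to be made, N6-C5 and N9-C7, and the drawing marks no bond for outright breaking: `COC(=O)[N:6]=[N+:2]=[N-:9].COC(=O)C[C:5]#[C:7]C>>COC(=O)C[c:5]1[n:6](C(=O)OC)[n:2][n:9][c:7]1C`. The azide `COC(=O)[N:6]=[N+:2]=[N-:9]` carries its ester group on N6, and N2 stands between N6 and N9. The alkyne `C[C:7]#[C:5]CC(=O)OC` has a methylene bearing an ester group on C5 and a methyl group on C7. So N6 has to find C5, N9 has to find C7, and the ester group on N6 stays on that nitrogen in the product. The product is a five-membered ring of three nitrogens and two carbons. As drawn, from left to right, this step is a 1,3-dipolar cycloaddition of an azide to an alkyne.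

Anyone planning a reaction from a computed result wants the barrier, and a barrier always belongs to some level. Here the saddle point and the minima on both sides were optimised at B3LYP-D3(BJ)/def2-SVP in the gas phase. The other two levels are single points on those structures. The setting, unless another is named: electronic energy, B3LYP-D3(BJ)/def2-SVP, the gas phase, with a barrier measured from the separated molecules.

What happens to the barrier on moving to ωB97X-D/def2-SVP, which changes the functional on the same basis set? What happens on moving to ωB97X-D/6-311+G(d,p), which changes the basis set as well? Which way does each shift go, and how far?

In electronic energy in the gas phase, the change from B3LYP-D3(BJ)/def2-SVP to ωB97X-D/def2-SVP//B3LYP-D3(BJ)/def2-SVP raises the barrier, counted from the separated molecules, by 5.4 kcal/mol. With the basis set changed as well, in electronic energy in the gas phase, the change from B3LYP-D3(BJ)/def2-SVP to ωB97X-D/6-311+G(d,p)//B3LYP-D3(BJ)/def2-SVP raises the barrier, counted from the separated molecules, by 7.6 kcal/mol.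

Now the heights themselves, in the same order of levels. The level that produced the structures has a barrier that comes to 11.5 kcal/mol in electronic energy above the separated molecules at B3LYP-D3(BJ)/def2-SVP in the gas phase. The single point on the same basis set gives a barrier that comes to 16.9 kcal/mol in electronic energy above the separated molecules at ωB97X-D/def2-SVP//B3LYP-D3(BJ)/def2-SVP in the gas phase. The remaining single point gives a barrier that comes to 19.1 kcal/mol in electronic energy above the separated molecules at ωB97X-D/6-311+G(d,p)//B3LYP-D3(BJ)/def2-SVP in the gas phase.

How does the product stand against the two starting molecules at each of these levels? The level of the optimisation has a -69.3 kcal/mol reaction energy in electronic energy between the separate, relaxed molecules of the two sides at B3LYP-D3(BJ)/def2-SVP in the gas phase. The single point on the same basis set gives a -74.9 kcal/mol reaction energy in electronic energy between the separate, relaxed molecules of the two sides at ωB97X-D/def2-SVP//B3LYP-D3(BJ)/def2-SVP in the gas phase. The remaining single point gives a -68.9 kcal/mol reaction energy in electronic energy between the separate, relaxed molecules of the two sides at ωB97X-D/6-311+G(d,p)//B3LYP-D3(BJ)/def2-SVP in the gas phase.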